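Three nitrogen atoms stand in a row in `C/[N:1]=[N+:5](\C)[N-:3]C`, and each of them carries a methyl group. N1 sits at one end and is joined to N5 by a double bond; N5, in the middle, has the formal positive charge; N3, at the other end, has the formal negative charge and is joined to N5 by a single bond. Its partner, `C1[CH:7]=[CH:8]1`, is cyclopropene: a three-membered ring in which C7 and C8 share the double bond and each bear one hydrogen, with a methylene carbon joined to both.

The reaction is `C/[N:1]=[N+:5](\C)[N-:3]C.C1[CH:7]=[CH:8]1>>C[N:1]1[N:5](C)[N:3](C)[C@H:8]2C[C@@H:7]12`. N1-C7 forms and N3-C8 forms. N1-N5 drops to a single bond, and C7-C8 drops to a single bond. The product, `CN1[C@@H]2C[C@@H]2N(C)N1C`, has a five-membered ring of three nitrogens and two carbons fused to the three-membered ring.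

The fork between the two paths lies in the orientation of approach, not in the bonds they share. Both paths make these same two bonds and end at the same product, one by way of an exo transition state and the other by way of an endo transition state. What can be asked of them is how the two transition states compare.

The forecaster pictured the methylene hydrogens reaching toward the methyl groups of the nitrogen chain on the endo approach. It reasoned that the three methyl groups would leave the chain with no small substituent to slip past the methylene. On the exo approach the chain should meet only the two hydrogens on the alkene carbons. The forecaster thought that the chain had no unsaturated group to overlap with the methylene, and it judged that no attraction would make up for the contact. The forecaster expected that the exo path would have the lower barrier.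

What follows is electronic energy at ωB97M-V/def2-TZVP on geometries from B3LYP-D3(BJ)/def2-SVP in the gas phase wherever nothing else is named, with each barrier counted from the separated molecules. The blind forecast that the exo path would have the lower barrier does not hold: the barrier in electronic energy above the separated molecules at ωB97M-V/def2-TZVP//B3LYP-D3(BJ)/def2-SVP in the gas phase on the endo path, 12.7 kcal/mol, and that on the exo path, 13.1 kcal/mol, are about the same.

The two saddle points themselves come next, and the place to look is the pair of forming bonds. By bond order is meant the Wiberg bond order in the IAO basis, at B3LYP-D3(BJ)/def2-SVP. The exo path reaches its transition state with 2.18 Å for N1-C7 and 2.33 Å for N3-C8 at the exo transition state. The endo path shows 2.13 Å for N1-C7 and 2.25 Å for N3-C8 at the endo transition state.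

Set side by side, the barrier in electronic energy above the separated molecules at ωB97M-V/def2-TZVP//B3LYP-D3(BJ)/def2-SVP in the gas phase of the exo path and that of the endo path lie 0.4 kcal/mol apart, which counts as about the same. The endo path and the exo path lie too close to name a winner.

Where do the two transition states part? The distances can be taken one bond at a time. For the bond at N1, N1-C7 at the exo transition state, 2.18 Å, is longer than that bond at the endo transition state, 2.13 Å. At the other end of the chain, N3-C8 at the endo transition state, 2.25 Å, is shorter than that bond at the exo transition state, 2.33 Å.

How far each bond has come is a separate question from its length. Within the endo structure, N1-C7 and N3-C8 are about equally far along at the endo transition state. For the exo structure, N1-C7 and N3-C8 are about equally far along at the exo transition state. Placed along the reaction path, the transition state is early in both paths. The two paths are about the same in the mean share of their change in bond order that the two forming bonds have made and the synchronicity, all at the transition state.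

Both paths end in one product, and the reaction energy in electronic energy between the separate, relaxed molecules of the two sides at ωB97M-V/def2-TZVP//B3LYP-D3(BJ)/def2-SVP in the gas phase on the endo path, -58.9 kcal/mol, and that on the exo path, -58.9 kcal/mol, are about the same. The last comparison returns to the barriers: the barrier in electronic energy above the separated molecules at B3LYP-D3(BJ)/def2-SVP in the gas phase on the endo path, 8.4 kcal/mol, and that on the exo path, 8.3 kcal/mol, are about the same.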